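`O=C(c1nn(-c2ccc(Cl)cc2Cl)c2c1CCCC/C2=C\c1ccc(F)cc1)[NH:6][CH:3]1[CH2:1][CH2:2][N:8]([c:7]2ccccn2)[CH2:4][CH2:5]1`

We start with the neighbours of the ring on the board: N8 carries a pyridine ring through the bond N8-C7, and C3, across the ring from N8, carries the amide nitrogen N6. Here is the whole molecule: `O=C(c1nn(-c2ccc(Cl)cc2Cl)c2c1CCCC/C2=C\c1ccc(F)cc1)[NH:6][CH:3]1[CH2:1][CH2:2][N:8]([c:7]2ccccn2)[CH2:4][CH2:5]1`. Beyond N6 we follow a carbonyl carbon to a pyrazole, which is fused to a seven-membered carbocycle and bears a dichlorophenyl group on one nitrogen; a fluorophenyl group hangs from an exocyclic carbon-carbon double bond on that carbocycle. All of that stays far out on the end of N6. The neural network potential OrbMol v2 gave both geometries and energies. Our attention goes to the six ring atoms, the chain C5-C4-N8-C2-C1-C3, with a bond from C3 back to C5 completing the piperidine. Four of these, C1, C2, C4 and C5, are methylene carbons and carry hydrogens alone. The step is a piperidine ring moving out of its chair. The drawing names the atoms, yet it leaves the shape open, and we put the gaps on the board as questions. Which way does N6 point from C3 in the chair, axial or equatorial? In the chair, N6 on C3 is equatorial. What shape waits at the far end of this step? From the chair the ring goes over to a twist-boat. How far does the ring pucker along the way? At the saddle point the total pucker of the ring comes to 0.61 Å; it is 0.56 Å in the chair and 0.76 Å in the twist-boat. Does N8, with its pyridine ring attached, stay pyramidal or go planar? The total of the bond angles around N8 is about 350° in the chair, 360° at the saddle and about 360° in the twist-boat. Does the pyridine ring sit still while the piperidine moves beneath it? The group joined through N8-C7 turns as well. The potential approximates ωB97M-V with def2-TZVPD. With the shapes on the board, we turn to the cost of the motion. Barriers start from the starting minimum, as gas-phase electronic energy, except where stated. The ring pays a climb of 5.7 kcal/mol in electronic energy to the saddle point, and we add 6.1 kcal/mol as the free energy of activation at 298 K (low modes treated after Grimme). The path began from a single starting conformer. The step ends 3.2 kcal/mol above its start in electronic energy. That leaves 2.5 kcal/mol in electronic energy for the reverse step. In free energy at 298 K, the end minus the start is 3.2 kcal/mol. We draw a line under the twist-boat at this point on the board. The inverted chair lies beyond this step and was not calculated.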